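Which number is "the barrier" of this step, when one saddle point can be quoted as several?

Start with the bonds to be made and broken in `F[C:6]([CH:7]=[CH2:2])=[CH2:4].Clc1ccccc1[CH:9]=[O:1]>>F[C:6]1=[CH:7][CH2:2][C@@H:9](c2ccccc2Cl)[O:1][CH2:4]1`. Two bonds form, C2-C9 and C4-O1, and none breaks outright. C2 and C4 are the two methylene ends of the fluorinated partner, C6 carries the fluorine, and the aldehyde group of the chlorinated ring brings C9 and O1. Around the new ring, C9-O1 drops to a single bond, C2-C7 drops to a single bond, and C6-C4 drops to a single bond, while C7-C6 rises to a double bond. In the product, O1 is joined to both C9 and C4, the fluorine stays on C6, and C9 carries the chlorinated ring. At the transition state the reacting atoms form a ring of six atoms, and the arrangement is exo.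

The step drawn here, read from left to right, is a hetero-Diels-Alder reaction of a diene with a heterodienophile.

Now two questions are open. How high is the saddle point on the way to that ring? And what happens to that height when the geometries stay put and only the method for the energy changes? A barrier means little until its convention is stated, so here is ours.

The setting, unless another is named: electronic energy, ωB97M-V/def2-TZVP//B3LYP-D3(BJ)/def2-SVP, the gas phase, with a barrier measured from the separated molecules.

The calculation gives this step a barrier of 28.8 kcal/mol above the separated molecules, in electronic energy at ωB97M-V/def2-TZVP//B3LYP-D3(BJ)/def2-SVP in the gas phase.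

Next, keep the same structures and change the level. Side by side, the barrier in electronic energy above the separated molecules in the gas phase, always with the saddle point and the minima on both sides as optimised at B3LYP-D3(BJ)/def2-SVP, comes to 23.0 kcal/mol at B3LYP-D3(BJ)/def2-SVP, 31.1 kcal/mol at B3LYP/6-31G(d), 23.2 kcal/mol at PBE0-D3(BJ)/def2-TZVP and 28.8 kcal/mol at ωB97M-V/def2-TZVP.

Take the level of the geometries as the reference point for each comparison. Going from B3LYP-D3(BJ)/def2-SVP to B3LYP/6-31G(d)//B3LYP-D3(BJ)/def2-SVP, in electronic energy in the gas phase, raises the barrier, counted from the separated molecules, by 8.1 kcal/mol. Going from B3LYP-D3(BJ)/def2-SVP to PBE0-D3(BJ)/def2-TZVP//B3LYP-D3(BJ)/def2-SVP, in electronic energy in the gas phase, moves the barrier, counted from the separated molecules, by 0.2 kcal/mol: the two values count as about the same.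

That leaves the question of where the step leads. The path shows a reaction energy of -20.0 kcal/mol between the minima at the two ends of the path, in electronic energy at B3LYP-D3(BJ)/def2-SVP in the gas phase. It also shows a reaction energy of -22.9 kcal/mol between the minima at the two ends of the path, in electronic energy at ωB97M-V/def2-TZVP//B3LYP-D3(BJ)/def2-SVP in the gas phase.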